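What sits on the reacting atoms? In `C[C:3](C)=[S+:1][O-:2]`, C3 carries two methyl groups and is joined to S1, which bears the formal positive charge, while O2 on S1 bears the negative one. In `CC(C)(C)[C:4]#[CH:6]`, C4 carries a tert-butyl group and C6 carries a hydrogen. The product as drawn is `CC(C)(C)[C:4]1=[CH:6][C:3](C)(C)[S:1][O:2]1`. The step drawn here, read from left to right, is a 1,3-dipolar cycloaddition of a sulfine (a thiocarbonyl oxide) to an alkyne.

Which bonds have to change? C3-C6 forms and O2-C4 forms. C3-S1 drops to a single bond, and the triple bond between C4 and C6 is drawn double in the product. C3, S1, O2, C4 and C6 make up its ring of five atoms.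

What could be said about the height of the barrier from these drawings alone? The forecaster reasoned that the alkyne was unactivated. It expected the tert-butyl group to resist the oxygen nearing C4. The forecaster judged the sulfine a soft, reactive dipole, and it thought that the weak carbon-sulfur double bond would keep the barrier from being high. And what of the energy released? The forecaster reasoned that two pi bonds were traded for two sigma bonds. It expected the weak sulfur-oxygen single bond in the ring to work against that trade, and it concluded that the step would be strongly downhill.

Before any number can answer, the yardstick has to be fixed. The level is ωB97M-V/def2-TZVP//B3LYP-D3(BJ)/def2-SVP in the gas phase and the energies are given in electronic energy, unless something else is named; a barrier is counted from the separated molecules. The calculation gives a 22.3 kcal/mol barrier in electronic energy above the separated molecules at ωB97M-V/def2-TZVP//B3LYP-D3(BJ)/def2-SVP in the gas phase. The blind forecast of 23.0 kcal/mol for the barrier in electronic energy above the separated molecules at ωB97M-V/def2-TZVP//B3LYP-D3(BJ)/def2-SVP in the gas phase came out 0.7 kcal/mol too high, which counts as a hit.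

Does that figure survive a change of method on the same geometries? The barrier in electronic energy above the separated molecules in the gas phase, always with the saddle point and the minima on both sides as optimised at B3LYP-D3(BJ)/def2-SVP, comes to 12.0 kcal/mol at B3LYP-D3(BJ)/def2-SVP, 17.3 kcal/mol at M06-2X/6-311+G(d,p), 19.3 kcal/mol at PBE0-D3(BJ)/def2-TZVP, 19.8 kcal/mol at ωB97X-D/6-311+G(d,p) and 22.3 kcal/mol at ωB97M-V/def2-TZVP. Each shift can be checked on its own. In electronic energy in the gas phase, the change from B3LYP-D3(BJ)/def2-SVP to M06-2X/6-311+G(d,p)//B3LYP-D3(BJ)/def2-SVP raises the barrier, counted from the separated molecules, by 5.3 kcal/mol. Next, in electronic energy in the gas phase, the change from B3LYP-D3(BJ)/def2-SVP to PBE0-D3(BJ)/def2-TZVP//B3LYP-D3(BJ)/def2-SVP raises the barrier, counted from the separated molecules, by 7.3 kcal/mol. Finally, in electronic energy in the gas phase, the change from B3LYP-D3(BJ)/def2-SVP to ωB97X-D/6-311+G(d,p)//B3LYP-D3(BJ)/def2-SVP raises the barrier, counted from the separated molecules, by 7.8 kcal/mol.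

What happens once a medium surrounds the molecules? For the first solvent, going from the gas phase to a conductor-like polarizable continuum model of toluene at B3LYP-D3(BJ)/def2-SVP, in electronic energy, raises the barrier, counted from the separated molecules, by 2.1 kcal/mol, and going from the gas phase to the SMD (solvation model based on density) continuum model of toluene at B3LYP-D3(BJ)/def2-SVP, in electronic energy, raises the barrier, counted from the separated molecules, by 2.2 kcal/mol. For the second, going from the gas phase to a conductor-like polarizable continuum model of acetonitrile at B3LYP-D3(BJ)/def2-SVP, in electronic energy, raises the barrier, counted from the separated molecules, by 3.8 kcal/mol, and going from the gas phase to the SMD (solvation model based on density) continuum model of acetonitrile at B3LYP-D3(BJ)/def2-SVP, in electronic energy, raises the barrier, counted from the separated molecules, by 3.4 kcal/mol.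

Where does the step lead? The path has a reaction energy in electronic energy between the minima at the two ends of the path at ωB97M-V/def2-TZVP//B3LYP-D3(BJ)/def2-SVP in the gas phase that comes to -44.5 kcal/mol. The same two ends have a reaction energy in electronic energy between the minima at the two ends of the path at B3LYP-D3(BJ)/def2-SVP in the gas phase that comes to -52.7 kcal/mol. The separate molecules have a reaction energy in electronic energy between the separate, relaxed molecules of the two sides at ωB97M-V/def2-TZVP//B3LYP-D3(BJ)/def2-SVP in the gas phase that comes to -49.7 kcal/mol. The blind forecast of -42.0 kcal/mol for the reaction energy in electronic energy between the separate, relaxed molecules of the two sides at ωB97M-V/def2-TZVP//B3LYP-D3(BJ)/def2-SVP in the gas phase came out 7.7 kcal/mol too high.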